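Two bonds carry the drawn change in `CC(=O)OCC1CC[C:8](=[O+:2][O-:5])[CH2:6]C1>>CC(=O)OC[C@@H]1CC[C:8]([O:2][OH:5])=[CH:6]C1`: H6-O5 forms and H6-C6 breaks. The structures show where that hydrogen travels. C6 is a ring carbon bearing H6, and it is bonded to C8; C8 carries the chain of O2 and O5, in which O2 has a formal positive charge and O5 a formal negative charge. On the right of the arrow, O5 holds the former H6 and the formal charges are gone, while C6-C8 rises to a double bond and C8-O2 drops to a single bond. The ring has six members as drawn. The ester side chain is attached to a ring carbon that takes part in neither drawn bond change.

The step drawn here, read from left to right, is a 1,4-shift of a hydrogen from the syn alkyl group of a carbonyl oxide to its end oxygen.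

How high is the saddle point that separates these two structures? Is that height one number, or does it shift with the kind of energy, the level of theory and the medium in which it is quoted?

Energies are given in electronic energy at ωB97M-V/def2-TZVP//B3LYP-D3(BJ)/def2-SVP in the gas phase and a barrier is counted from the reactant at its lowest located minimum, unless something else is named. The passage of H6 from C6 to O5 meets a barrier that comes to 14.7 kcal/mol in electronic energy above the reactant at its lowest located minimum at ωB97M-V/def2-TZVP//B3LYP-D3(BJ)/def2-SVP in the gas phase.

The kinds of energy come next, all for the same saddle point. The zero-point term brings a barrier that comes to 12.0 kcal/mol in electronic energy with zero-point energy above the reactant at its lowest located minimum at ωB97M-V/def2-TZVP//B3LYP-D3(BJ)/def2-SVP in the gas phase. The next rung is a barrier that comes to 11.7 kcal/mol in enthalpy above the reactant at its lowest located minimum at ωB97M-V/def2-TZVP//B3LYP-D3(BJ)/def2-SVP in the gas phase. Free energy then shows a barrier that comes to 12.3 kcal/mol in free energy (harmonic, 1 atm) above the reactant at its lowest located minimum at ωB97M-V/def2-TZVP//B3LYP-D3(BJ)/def2-SVP in the gas phase. In the treatment of low modes after Grimme, each vibration's entropy lies between that of a harmonic oscillator and that of a free rotor, the softer the vibration, the closer to the rotor, while zero-point energy and enthalpy stay harmonic. That treatment shows a barrier that comes to 12.3 kcal/mol in free energy (low modes after Grimme, 1 atm) above the reactant at its lowest located minimum at ωB97M-V/def2-TZVP//B3LYP-D3(BJ)/def2-SVP in the gas phase. The standard state is the last variable of this kind. The other standard state appears in a barrier that comes to 12.3 kcal/mol in free energy (harmonic, 1 M) above the reactant at its lowest located minimum at ωB97M-V/def2-TZVP//B3LYP-D3(BJ)/def2-SVP in the gas phase, and beside it stands a barrier that comes to 12.3 kcal/mol in free energy (low modes after Grimme, 1 M) above the reactant at its lowest located minimum at ωB97M-V/def2-TZVP//B3LYP-D3(BJ)/def2-SVP in the gas phase.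

What happens when the geometries stay as they are and only the electronic energy is evaluated anew? The barrier in electronic energy above the reactant at its lowest located minimum in the gas phase, always with the saddle point and the minima on both sides as optimised at B3LYP-D3(BJ)/def2-SVP, comes to 15.3 kcal/mol at B3LYP-D3(BJ)/def2-SVP, 17.4 kcal/mol at B3LYP/6-31G(d), 16.8 kcal/mol at M06-2X/6-31G(d) and 14.7 kcal/mol at ωB97M-V/def2-TZVP. Two of these values can also be read against the level that supplied the geometries. With B3LYP-D3(BJ)/def2-SVP as the reference, B3LYP/6-31G(d)//B3LYP-D3(BJ)/def2-SVP gives a barrier, counted from the reactant at its lowest located minimum, that is 2.1 kcal/mol higher, in electronic energy in the gas phase. With B3LYP-D3(BJ)/def2-SVP as the reference, M06-2X/6-31G(d)//B3LYP-D3(BJ)/def2-SVP gives a barrier, counted from the reactant at its lowest located minimum, that is 1.5 kcal/mol higher, in electronic energy in the gas phase.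

Continuum solvent comes last, again on the same saddle point. Going from the gas phase to a conductor-like polarizable continuum model of acetonitrile at B3LYP-D3(BJ)/def2-SVP, in electronic energy, raises the barrier, counted from the reactant at its lowest located minimum, by 3.0 kcal/mol, and going from the gas phase to the SMD (solvation model based on density) continuum model of acetonitrile at B3LYP-D3(BJ)/def2-SVP, in electronic energy, raises the barrier, counted from the reactant at its lowest located minimum, by 2.4 kcal/mol. The second solvent brings its own pair of shifts. Going from the gas phase to a conductor-like polarizable continuum model of toluene at B3LYP-D3(BJ)/def2-SVP, in electronic energy, raises the barrier, counted from the reactant at its lowest located minimum, by 1.5 kcal/mol, while going from the gas phase to the SMD (solvation model based on density) continuum model of toluene at B3LYP-D3(BJ)/def2-SVP, in electronic energy, moves the barrier, counted from the reactant at its lowest located minimum, by 1.0 kcal/mol: the two values count as about the same.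

The path ends with a reaction energy that comes to -18.6 kcal/mol in electronic energy between the minima at the two ends of the path at B3LYP-D3(BJ)/def2-SVP in the gas phase. The step shows a reaction energy that comes to -21.0 kcal/mol in electronic energy between the minima at the two ends of the path at ωB97M-V/def2-TZVP//B3LYP-D3(BJ)/def2-SVP in the gas phase.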